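Two bonds have to be made and none broken outright in `C[C:3](C)=[C:4]=O.C1C[CH:7]=[CH:9]1>>C[C:3]1(C)[C:4](=O)[C@H:9]2CC[C@@H:7]12`. C3-C7 forms between the methyl-bearing carbon of dimethylketene and one alkene carbon of cyclobutene, and C4-C9 forms between the carbonyl carbon of the ketene and the other alkene carbon. Each partner gives up a double bond in exchange: C3-C4 drops to a single bond, and so does C9-C7.

Counting the atoms one at a time makes the change plain. C3 starts with its two methyl groups and a double bond to C4; it ends with four single bonds, to the two methyl carbons, to C4 and to C7. C4 starts with two double bonds, one to C3 and one to oxygen; it ends with single bonds to C3 and C9 and keeps its double bond to oxygen. C7 and C9 each start with a hydrogen, a methylene neighbour in the ring and the double bond between them; each ends with that hydrogen, that methylene neighbour, a single bond to the other and one new bond outward, C7 to C3 and C9 to C4.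

No hydrogen changes places. The carbon-oxygen double bond of the ketene is drawn on both sides of the reaction, which marks the carbon-carbon double bond as the one of the ketene that reacts. The two alkene carbons of cyclobutene are alike as drawn, so pairing C3 with either one gives the same constitution.

C3, C4, C9 and C7 make up a new four-membered ring in the product, a cyclobutanone. The four-membered ring of cyclobutene remains, and the two rings share C9-C7, which gives a bicyclic product with eight carbons. Both new bonds belong to one step, with one saddle point between the complex of the two partners and the product.

Energies are electronic, at B3LYP-D3(BJ)/def2-SVP; the barrier is counted from the complex of the two partners; each number in a solvent rests on single points at the gas-phase geometries and is set against the gas phase; 0.5 kcal/mol or less counts as about the same. The calculation finds a barrier of 30.3 kcal/mol in the gas phase. In the conductor-like model acetonitrile lowers the barrier by 4.4 kcal/mol and toluene lowers it by 2.3 kcal/mol. In SMD acetonitrile lowers the barrier by 4.2 kcal/mol and toluene lowers it by 2.0 kcal/mol. Which of the two continuum models is used, the conductor-like one or SMD, moves the barrier by no more than 0.5 kcal/mol for either solvent. Charges are IAO charges. The labelled atoms are C3 and C4 of the ketene and C7 and C9 of cyclobutene; at them C3-C7 and C4-C9 form, and C3-C4 and C9-C7 each drop to a single bond. The labelled atoms bear 0.31 e less charge, whatever its sign, at the transition state than at the reactant end of the path. Of every 100 of the 7,221 steps computed alike whose labelled atoms bear over 0.10 e less charge, signs aside, at the transition state, acetonitrile in the conductor-like model lowers the barrier in 31, leaves it about the same in 37 and raises it in 32: this step is one of the 31 with the lower barrier; in SMD acetonitrile lowers this step's barrier.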